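The forecaster could see the two drawn structures, the list of changing bonds and the setting of the calculation; it could see no energy, no length and no bond order. The reactant is `C[C:9](=O)[NH:2]/[C:5](C)=[CH:1]/O`. In it the acetyl carbon C9 is bonded to N2, N2 is bonded to C5, and C5 carries a methyl group and a double bond to C1, which bears the hydroxyl group. The product is `C[C:9](=O)[C@@:5]1(C)[C@H:1](O)[NH:2]1`, a three-membered ring of C5, C1 and N2 with the acetyl group on C5. Between these two pictures C9-C5 forms, N2-C1 forms and N2-C9 breaks, while C5-C1 drops to a single bond. The four reacting atoms make a ring of four at the saddle point.

From the structures alone the forecaster reasoned that the product should lie above the reactant in energy. It reasoned that the reactant would lose the delocalisation of its amide and of its conjugated framework. The forecaster argued that two planar carbons would become tetrahedral centres inside a small ring. The hydroxyl group on C1 was expected to give no help to ring closure. On the ground of this energy difference the forecaster concluded that the transition state should be product-like, with both new bonds substantially made and the amide bond largely broken. For the barrier, the forecaster pictured a tight geometry for an acyl shift coupled to ring closure, and it expected a height of the kind that belongs to unassisted acyl migrations, raised further by the small ring. The forecaster thought that C9-C5 should be the longer of the two new contacts, and it expected N2-C1 to be closer because these two atoms would approach from positions that are already near each other.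

The saddle point and the energies are the RGD1 data set's: electronic energies at B3LYP-D3/TZVP in the gas phase, each side as the set optimised it. The set assigned the saddle point to this reaction with a trained classifier and reports no path followed from it at a DFT level. Bond orders (Wiberg, IAO basis) and IAO charges are ours, at B3LYP-D3(BJ)/def2-SVP on the set's geometries.

At the saddle point the calculation gives C9-C5 at 1.68 Å and N2-C1 at 1.97 Å and N2-C9 at 1.51 Å at the transition state. The bond orders there describe the same four-atom ring: the calculation gives C9-C5 with a bond order of 0.63, N2-C1 with a bond order of 0.38 and N2-C9 with a bond order of 0.80. For the former double bond it gives C5-C1 with a bond order of 1.20. Expressed as shares of each bond's change, C9-C5 has made 65% of its change in bond order, and N2-C1 has made 35% of its change in bond order. For the amide bond, N2-C9 has made 33% of its change in bond order. On the two new bonds: at the transition state, C9-C5 is further along than N2-C1. Over all three bonds, the three forming and breaking bonds have made 44% of their change in bond order on average at the transition state.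

The energies come next. The calculation gives a barrier of 82.2 kcal/mol above the reactant. For the two sides it gives a reaction energy that comes to 23.9 kcal/mol. For the way back it gives a 58.3 kcal/mol reverse barrier above the product.

The verdicts can now be taken item by item. On the carbon-carbon contact: the blind forecast of 2.05 Å for C9-C5 at the transition state was 0.37 Å too long. On the ring-closing contact: the forecast of 1.95 Å for N2-C1 was 0.02 Å too short, which counts as a hit. On the position of the saddle point: the blind forecast that the transition state would be late does not hold: the transition state is central. On the height: the blind forecast of 58.0 kcal/mol for the barrier was 24.2 kcal/mol too low.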